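Let us put the two molecules on the whiteboard and begin where the forecaster began. On seeing a carbon-oxygen double bond set against a triple bond, the forecaster thought of a thermal cycloaddition that closes a small ring. It reasoned that a symmetric approach of the two pi bonds should be costly. The forecaster argued that the system would escape this by becoming polar and uneven. In the forecaster's view the hydroxyl group on the alkyne should push electron density to the terminal carbon. The carbonyl carbon was thought to be the electrophilic site. The terminal carbon was therefore expected to reach for the carbonyl carbon, while the carbonyl oxygen would swing in to the hydroxyl-bearing carbon afterwards. From this the forecaster inferred a carbon-carbon contact that should be tight at the saddle point, and it guessed that the carbon-oxygen contact would still be wide. For the barrier, the forecaster reasoned that giving up pi bonding in both molecules should be expensive, and that the small ring of the product should add to the cost. With one bond expected to be advanced and the other not, the forecaster judged that the transition state would be central.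

Now we look at what is drawn, and we need names for the two molecules: partner A is `[O:1]=[CH:4]O`, which bears O1 and C4, and partner B is `[CH:6]#[C:9]O`, which bears C6 and C9. The whole change is `O[CH:4]=[O:1].O[C:9]#[CH:6]>>O[C:9]1=[CH:6][CH:4](O)[O:1]1`. Two bonds form. C4-C6 forms between the carbonyl carbon and the terminal alkyne carbon. O1-C9 forms between the carbonyl oxygen and the carbon that carries the hydroxyl group. In the drawn product C4-O1 drops to a single bond, and the triple bond becomes the ring's double bond. The product `O[C:9]1=[CH:6][CH:4](O)[O:1]1` is a ring of four atoms, with one hydroxyl group on C9 and one on C4.

We start our walk through the calculation with geometry. How close have the two carbons come at the saddle point? The optimised structure has C4-C6 at 2.04 Å at the transition state. On this distance, the forecast of 2.02 Å for C4-C6 came out 0.02 Å too short, which counts as a hit. We move to the other new contact, where we find O1-C9 at 1.94 Å. The forecast of 2.28 Å for O1-C9 came out 0.34 Å too long. For scale we write down where both distances end up: the ring has C4-C6 at 1.51 Å at the product end of the path and O1-C9 at 1.36 Å.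

Lengths tell us where the atoms sit; bond orders tell us how much bonding is there. A word on definitions before we use them: by bond order is meant the Wiberg bond order in the IAO basis, by charge the IAO charge, at B3LYP-D3(BJ)/def2-SVP. Between the two carbons, C4-C6 stands at 38% of its change in bond order at the transition state. Between oxygen and carbon, O1-C9 stands at 28% of its change in bond order. Over the pair, the two forming bonds have made 33% of their change in bond order on average. As to where the saddle point lies along the path, the blind forecast that the transition state would be central does not hold: the saddle point is early. We also note that the path runs in one stage.

What does it cost to get there? A convention comes before any energy goes on the board: energies are given in electronic energy at M06-2X/def2-TZVP//B3LYP-D3(BJ)/def2-SVP in the gas phase, unless something else is named, and a barrier is counted from the complex of the two partners. We split the climb into its parts. The 14.1 kcal/mol of electronic energy to distort partner A, the 20.3 kcal/mol of electronic energy to distort partner B and the electronic interaction energy of 7.8 kcal/mol between them add up to the barrier of 42.2 kcal/mol in electronic energy above the separated molecules at B3LYP-D3(BJ)/def2-SVP in the gas phase. Between the two distortion terms, the electronic distortion energy of partner B at B3LYP-D3(BJ)/def2-SVP in the gas phase, 20.3 kcal/mol, is larger than that of partner A, 14.1 kcal/mol. Across the whole step we obtain a reaction energy of -8.6 kcal/mol in electronic energy between the minima at the two ends of the path at M06-2X/def2-TZVP//B3LYP-D3(BJ)/def2-SVP in the gas phase. The height that matters for our comparison is the one from the complex, and here the calculation gives a barrier of 56.5 kcal/mol in electronic energy above the complex of the two partners at M06-2X/def2-TZVP//B3LYP-D3(BJ)/def2-SVP in the gas phase. Regarding that height, the blind forecast of 38.0 kcal/mol for the barrier in electronic energy above the complex of the two partners at M06-2X/def2-TZVP//B3LYP-D3(BJ)/def2-SVP in the gas phase came out 18.5 kcal/mol too low.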